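`Fc1cc(F)cc([C:7]#[N+:9][CH2-:8])c1.c1coc([C:4]#[N:2])n1`

One group separates the two reactions: the group on C4, the carbon of the cyano group, is oxazol-2-yl in one member and trifluoromethyl in the other. The other reactant is the same in both: `Fc1cc(F)cc([C:7]#[N+:9][CH2-:8])c1`, with a difluorophenyl ring on C7 and a methylene end at C8. As drawn, the two reactions are `Fc1cc(F)cc([C:7]#[N+:9][CH2-:8])c1.c1coc([C:4]#[N:2])n1>>Fc1cc(F)cc([C:7]2=[N:9][CH2:8][N:2]=[C:4]2c2ncco2)c1` and `Fc1cc(F)cc([C:7]#[N+:9][CH2-:8])c1.FC(F)(F)[C:4]#[N:2]>>Fc1cc(F)cc([C:7]2=[N:9][CH2:8][N:2]=[C:4]2C(F)(F)F)c1`. Two bonds form, C7-C4 and C8-N2, and the ring that results holds C7, N9, C8, N2 and C4. The varied group thus sits on C4, an atom that gains a bond, and next to N2, which gains the other.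

What has to be known? How high is the barrier in each member, what happens at the bond on C4, and does the exchange reach C8-N2?

An energy means little until its terms are stated: here the level is ωB97M-V/def2-TZVP//B3LYP-D3(BJ)/def2-SVP in the gas phase, energies are told in electronic energy and a barrier is measured from the separated molecules, save where something else is named. In the calculation, going from the trifluoromethyl member to the oxazol-2-yl member raises the barrier in electronic energy above the separated molecules at ωB97M-V/def2-TZVP//B3LYP-D3(BJ)/def2-SVP in the gas phase by 5.1 kcal/mol, from -1.4 kcal/mol to 3.7 kcal/mol. How much of that hangs on the method? For comparison, the barrier in electronic energy above the separated molecules at B3LYP-D3(BJ)/def2-SVP in the gas phase for the trifluoromethyl member, -5.2 kcal/mol, is lower than that for the oxazol-2-yl member, 1.4 kcal/mol.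

Now the transition states, one bond at a time. The group stands on C4. The bond to inspect next is C7-C4. What is its length in each member? In the optimised structures, C7-C4 at the transition state of the trifluoromethyl member, 2.25 Å, and that bond at the transition state of the oxazol-2-yl member, 2.23 Å, are about the same.

N2 is bonded to C4, and C8-N2 is the other new bond. What separates its two atoms at each saddle point? Here, C8-N2 at the transition state of the trifluoromethyl member, 2.54 Å, is longer than that bond at the transition state of the oxazol-2-yl member, 2.40 Å.

A distance is one measure and a bond order another, and the second needs a definition: bond orders are Wiberg bond orders in the IAO basis, at B3LYP-D3(BJ)/def2-SVP. How far have the forming bonds come by that measure? On average the two forming bonds stand at 18% of their change in bond order at the transition state of the trifluoromethyl member, while on average the two forming bonds stand at 23% of their change in bond order at the transition state of the oxazol-2-yl member. Where do the saddle points stand on the path? The transition state is early in both members. How evenly do the two forming bonds change? The synchronicity at the transition state of the trifluoromethyl member, 0.77, is smaller than that at the transition state of the oxazol-2-yl member, 0.89.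

Then the end of the path: the steps close to `Fc1cc(F)cc(C2=NCN=C2c2ncco2)c1` for the oxazol-2-yl member and to `Fc1cc(F)cc(C2=NCN=C2C(F)(F)F)c1` for the trifluoromethyl member. How does each end stand against its separated reactants? As for that end, the reaction energy in electronic energy between the separate, relaxed molecules of the two sides at ωB97M-V/def2-TZVP//B3LYP-D3(BJ)/def2-SVP in the gas phase for the trifluoromethyl member, -73.2 kcal/mol, is lower than that for the oxazol-2-yl member, -68.4 kcal/mol.

Which distance at the transition state goes with the barrier in this pair?

In this pair the lower barrier in electronic energy above the separated molecules at ωB97M-V/def2-TZVP//B3LYP-D3(BJ)/def2-SVP in the gas phase goes with the longer C8-N2 distance at the transition state.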